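Groups at the reacting atoms, straight from the drawing: `CCOC(=O)[C:4]1=[CH:2][CH:1]=[CH:9][C@:8]1(C)[CH:7]=O>>CCOC(=O)[C:4]1=[C:8](C)[C@@H:9]([CH:7]=O)[CH:1]=[CH:2]1`. In the reactant, C8 carries a methyl group and a formyl group, whose carbon is C7, and it has no hydrogen. It is the one ring carbon with four single bonds, and it is the drawn stereocentre. On one side of it stands C9, which has one hydrogen and a double bond to C1. On the other side stands C4, which has no hydrogen, carries the ethyl ester group and has a double bond to C2. C1 and C2 each have one hydrogen. As drawn, from left to right, this step is a [1,5]-sigmatropic shift of an acyl group around a cyclopentadiene ring. Both molecules are built on a ring of five carbon atoms, and the ring has the same five atoms on both sides of the arrow.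

Now the bookkeeping, for later me. C7-C8 breaks and C7-C9 forms. One bond forms and one breaks, and the formyl group goes from C8 to the neighbouring C9, with C7 keeping its oxygen and its hydrogen. The ring bonds change with it. C8-C4 rises to a double bond, and C1-C2 rises to a double bond. C9-C1 drops to a single bond, and C2-C4 drops to a single bond. Check against the product drawing: the double bonds there run from C4 to C8 and from C1 to C2, and the two in the reactant ran from C4 to C2 and from C1 to C9.

What each atom bears in the product: C9 has the formyl group and its one hydrogen, and it is now the ring carbon with four single bonds and the drawn stereocentre. C8 still has the methyl group, and C4 still has the ethyl ester group, and these two carbons now share a double bond. Methyl and ester therefore stand on the two ends of one ring double bond in the product, while in the reactant they stood on neighbouring ring carbons joined by a single bond.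

Question to carry forward: at the saddle point, how far have C7-C9 and C7-C8 come, and where does this step stand among the others of its class?

Energies are electronic, at B3LYP-D3(BJ)/def2-SVP in the gas phase, counted from the minimum at the reactant end of the path; how far a bond has come means the share made of its change in Wiberg bond order between the path's two ends. This step's barrier is 14.1 kcal/mol and its reaction energy +0.2 kcal/mol. The saddle point in numbers: C7-C9 1.89 Å (bond order 0.44) and C7-C8 1.90 Å (bond order 0.41). There the two forming and breaking bonds have come 50% of their way on the mean; in its class, 97 steps computed alike, the median is 50% and eight of ten lie between 48% and 52%: this step lies inside that span. Halved at the median of their reaction energies, -1.7 kcal/mol, these steps show a median of 49% at the saddle points of the half with the lower reaction energies and of 50% in the other half: within a point of each other: in this class the two halves do not part; this step is of the half with the higher reaction energies. Beside two other classes computed alike, from the most downhill on, each with its median reaction energy and the median of how far the bonds have come at its saddle points: 47 steps of the kind a 1,3-dipolar cycloaddition of a nitrile ylide to an alkyne: -91.4 kcal/mol, 16%; 674 steps of the kind a 1,3-dipolar cycloaddition of a diazo compound to an alkene: -23.3 kcal/mol, 34%; this step's own class, 97 steps: -1.7 kcal/mol, 50%. In this step's class the bonds have come within 2 points of the class's median in eight of ten or more of the steps: so much to allow for on a next step of the class. At the more reliable ωB97M-V/def2-TZVP the median reaction energy for the 1,3-dipolar cycloaddition of a diazo compound to an alkene would be about -31 kcal/mol in place of -23.3 kcal/mol.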